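The question is how high the barrier of the step `CC[CH:3]=[N+:6]=[N-:4].COC(OC)[C:5]#[C:1]C>>CC[C@H:3]1[N:6]=[N:4][C:1](C)=[C:5]1C(OC)OC` stands and what its transition state looks like. The forecaster could see the two structures and which bonds change, but it could see no number of the calculation. As drawn, from left to right, this step is a 1,3-dipolar cycloaddition of a diazo compound to an alkyne. Partner A is `CC[CH:3]=[N+:6]=[N-:4]`, which bears C3, N4 and N6, and partner B is `C[C:1]#[C:5]C(OC)OC`, which bears C1 and C5. In the drawing, C3 bears the ethyl group and is bonded to N6, which is bonded to the terminal N4. C5 bears the carbon with the two methoxy groups, and C1 bears the methyl group. C3-C5 and N4-C1 are the new bonds, so a five-membered ring closes with C3, N6, N4, C1 and C5 as its members. C3-N6 drops to a single bond, and C5-C1 drops from a triple to a double bond.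

The forecaster reasoned that the alkyne carried only the mildly withdrawing acetal group and no conjugating acceptor. It judged the alkyl diazo compound to be a moderately nucleophilic dipole. The forecaster expected the ethyl group on C3 and the acetal group on C5 to raise the climb from the complex of the two partners. It reasoned that closing a ring should also cost free energy. The forecaster guessed one figure for that barrier. The forecaster expected a concerted but uneven closure, with the carbon-carbon contact shorter than the nitrogen-carbon contact at the transition state. It guessed a length for each contact. The forecaster reasoned that the unactivated alkyne and the strongly exergonic ring closure should move the transition state before the midpoint. It judged that the contacts would still be too short to call it early, and that the transition state would be central.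

Now the answer. The path has a single stage, and the calculation locates its saddle point with a single imaginary frequency of 382i cm-1. The optimised structure has C3-C5 measuring 2.26 Å at the transition state; the forecast of 2.22 Å for C3-C5 proved 0.04 Å too short, which counts as a hit. The same structure has N4-C1 measuring 2.38 Å. The forecast of 2.50 Å for N4-C1 proved 0.12 Å too long, which counts as a hit. C3-C5 makes up 56% of the stretching of the two forming bonds in the imaginary mode, and N4-C1 makes up 44% of the stretching of the two forming bonds in the imaginary mode. The finished ring has C3-C5 measuring 1.50 Å at the product end of the path and N4-C1 measuring 1.44 Å.

How far have the bonds come at the saddle point? Charges are IAO charges and bond orders are Wiberg bond orders in the IAO basis, at B3LYP-D3(BJ)/def2-SVP. The two new contacts show a bond order of 0.27 for C3-C5 at the transition state and a bond order of 0.22 for N4-C1. The bonds already present in the partners show a bond order of 1.33 for C3-N6, a bond order of 2.51 for C5-C1 and a bond order of 2.28 for N6-N4. C3-C5 has covered 27% of the way to its product bond order, and N4-C1 has covered 21% of the way to its product bond order. The two forming bonds have made 24% of their change in bond order on average. The blind forecast that the transition state would be central does not hold: this is an early transition state.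

The cost of reaching this structure comes next. Unless something else is named, barriers are counted from the complex of the two partners and given in free energy (harmonic, 1 M), in the gas phase, at ωB97M-V/def2-TZVP//B3LYP-D3(BJ)/def2-SVP. The electronic distortion energy of partner A at B3LYP-D3(BJ)/def2-SVP in the gas phase, 14.3 kcal/mol, is larger than that of partner B, 10.3 kcal/mol. The 14.3 kcal/mol of electronic energy to distort partner A, the 10.3 kcal/mol of electronic energy to distort partner B and the electronic interaction energy of -16.2 kcal/mol between them add up to the barrier of 8.4 kcal/mol in electronic energy above the separated molecules at B3LYP-D3(BJ)/def2-SVP in the gas phase. The step as a whole carries a reaction energy of -47.8 kcal/mol at ωB97M-V/def2-TZVP//B3LYP-D3(BJ)/def2-SVP in the gas phase, in free energy (harmonic, 1 M), between the minima at the two ends of the path. The climb named in the question comes out as a 21.1 kcal/mol barrier at ωB97M-V/def2-TZVP//B3LYP-D3(BJ)/def2-SVP in the gas phase, in free energy (harmonic, 1 M), above the complex of the two partners. The blind forecast of 24.0 kcal/mol for the barrier in free energy (harmonic, 1 M) above the complex of the two partners at ωB97M-V/def2-TZVP//B3LYP-D3(BJ)/def2-SVP in the gas phase proved 2.9 kcal/mol too high.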